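Let us put the reaction on the board and read it slowly: `[NH2+]=[C-:6]/[CH:7]=[C:2](/O)[NH:3][CH3:8]>>[H]/[N:3]=[C:2](O)/[CH:7]=[C:6](/N)[CH3:8]`. We begin on the left side, with what sits around the reacting atoms. C2 carries a hydroxyl group and is joined to N3 and to C7. N3 carries one hydrogen and the methyl carbon C8. C7 carries one hydrogen and links C2 to C6. C6 carries the formal negative charge, and next to it stands a nitrogen with two hydrogens and the formal positive charge. Now we move our eyes to the right side. The methyl carbon C8 sits on C6, beside that same nitrogen, which still has its two hydrogens and now has no formal charge. N3 keeps its hydrogen and has lost C8, and the hydroxyl group stays on C2.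

So the methyl carbon changes its partner: C8-C6 forms and C8-N3 breaks. The chain between them rewrites its bonds as drawn: C6-C7 rises to a double bond, C2-N3 rises to a double bond, and C2-C7 drops to a single bond; beside the chain, the bond from C6 to the nitrogen with two hydrogens also drops to a single bond. At the transition state the reacting atoms C8, N3, C2, C7 and C6 form a ring of five atoms.

We agree on two conventions for the walk. By bond order is meant the Wiberg bond order in the IAO basis. The level is B3LYP-D3(BJ)/def2-SVP in the gas phase and the energies are given in electronic energy, unless something else is named; a barrier is counted from the minimum at the reactant end of the path.

We walk the path from the reactant end, and the atom to watch is C8, with its bonds to N3 and C6. 3% into the stretch of the path in which the bonds change, the electronic energy at B3LYP-D3(BJ)/def2-SVP in the gas phase stands at 28.3 kcal/mol above the minimum at the reactant end of the path; C8-C6 is 2.41 Å long (bond order 0.07), C8-N3 is 1.59 Å long (0.94).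

How high is the pass that the methyl carbon has to cross? The climb comes out as a 54.1 kcal/mol barrier in electronic energy above the minimum at the reactant end of the path at B3LYP-D3(BJ)/def2-SVP in the gas phase. Beside it we write a 58.4 kcal/mol barrier in electronic energy above the minimum at the reactant end of the path at ωB97M-V/def2-TZVP//B3LYP-D3(BJ)/def2-SVP in the gas phase.

And where on the path does the transition state lie? The transition state comes at 41% of the stretch of the path in which the bonds change, and judged by how far the bond changes have come, the transition state is central. The path runs in one stage.

We go on with C8 and the same two bonds, C8-C6 and C8-N3. 99% into the stretch of the path in which the bonds change, the electronic energy at B3LYP-D3(BJ)/def2-SVP in the gas phase stands at 2.4 kcal/mol below the minimum at the reactant end of the path; C8-C6 is 1.83 Å long (bond order 0.95), C8-N3 is 2.38 Å long (0.03). At 99% of that stretch the path is not yet at its end: the energy there lies 41.2 kcal/mol above the minimum at the product end of the path. For the whole step, the calculation gives a -43.6 kcal/mol reaction energy in electronic energy between the minima at the two ends of the path at B3LYP-D3(BJ)/def2-SVP in the gas phase.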